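Which end of this triple bond goes to which atom of the ring, and how high is the barrier each way?

Let us begin with the drawings, since a good deal can be read from them before any calculation. The ring partner is `O=C1CC[N+:9](=[CH2:3])[N-:6]1`. It is a five-membered ring with two nitrogens side by side. N9 carries a formal plus charge and a double bond to the methylene carbon C3. N6 carries a formal minus charge and is bonded to the ring carbonyl carbon. The other partner is the alkyne `CCOC(=O)C[C:8]#[CH:5]`. Its triple bond joins C5 and C8. C5 carries a single hydrogen, and C8 carries a methylene group that leads on to the ethyl ester group.

The ring offers C3 and N6 as its two reacting ends, and the alkyne offers C5 and C8, so there are two ways to pair them. The substituted carbon at nitrogen path is `O=C1CC[N+:9](=[CH2:3])[N-:6]1.CCOC(=O)C[C:8]#[CH:5]>>CCOC(=O)C[C:8]1=[CH:5][CH2:3][N:9]2CCC(=O)[N:6]21`. Here C3-C5 forms and N6-C8 forms. The substituted carbon at carbon path is `O=C1CC[N+:9](=[CH2:3])[N-:6]1.CCOC(=O)C[C:8]#[CH:5]>>CCOC(=O)C[C:8]1=[CH:5][N:6]2C(=O)CC[N:9]2[CH2:3]1`. Here C3-C8 forms and N6-C5 forms. On either path C3-N9 drops to a single bond and C5-C8 drops to a double bond.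

Which pairing should be preferred? One would expect C3 on the positive N9 to be the electrophilic end of the ring. N6 should be the nucleophilic end, with its carbonyl dampening it. The forecaster reasoned that the alkyl arm would polarise the triple bond, leaving C8 the more positive end and C5 the more negative one. It argued that C5 should therefore seek C3 and that C8 should seek N6. The forecaster expected that the substituted carbon at nitrogen path would have the lower barrier. The forecaster judged that the gap would be moderate, because an ester one carbon away from the triple bond should polarise it only moderately.

Unless something else is named, an energy here is an electronic energy at ωB97M-V/def2-TZVP on geometries from B3LYP-D3(BJ)/def2-SVP in the gas phase and a barrier is counted from the separated molecules. The blind forecast that the substituted carbon at nitrogen path would have the lower barrier holds: the barrier in electronic energy above the separated molecules at ωB97M-V/def2-TZVP//B3LYP-D3(BJ)/def2-SVP in the gas phase on the substituted carbon at carbon path, 7.4 kcal/mol, is higher than that on the substituted carbon at nitrogen path, 2.8 kcal/mol. As to the size of the gap, the blind forecast of 2.5 kcal/mol for the gap by which the substituted carbon at nitrogen path would lie below the other, both barriers taken in electronic energy above the separated molecules at ωB97M-V/def2-TZVP//B3LYP-D3(BJ)/def2-SVP in the gas phase, came out 2.1 kcal/mol too small.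

Now let us walk along each path to its transition state. By bond order is meant the Wiberg bond order in the IAO basis, at B3LYP-D3(BJ)/def2-SVP. Take the substituted carbon at nitrogen path. C3-C5 has covered 37% of the way to its product bond order at the transition state of the substituted carbon at nitrogen path, and N6-C8 has covered 20% of the way to its product bond order. At the transition state of the substituted carbon at nitrogen path, N6-C8 is less advanced than C3-C5. On average the two forming bonds stand at 28% of their change in bond order at the transition state of the substituted carbon at nitrogen path.

Turn next to the substituted carbon at carbon path. C3-C8 has covered 33% of the way to its product bond order at the transition state of the substituted carbon at carbon path, and N6-C5 has covered 26% of the way to its product bond order. On average the two forming bonds stand at 30% of their change in bond order.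

With both paths laid out, we can put the two barriers side by side: the barrier in electronic energy above the separated molecules at ωB97M-V/def2-TZVP//B3LYP-D3(BJ)/def2-SVP in the gas phase of the substituted carbon at nitrogen path lies 4.6 kcal/mol below that of the substituted carbon at carbon path, and the substituted carbon at nitrogen path is favoured over the substituted carbon at carbon path, of the paths computed.

What sets the two transition states apart? Begin with how far the forming bonds have come as a pair. The mean share of their change in bond order that the two forming bonds have made at the transition state of the substituted carbon at carbon path, 30%, and that at the transition state of the substituted carbon at nitrogen path, 28%, are about the same. Then ask how evenly the two bonds share that progress. The synchronicity at the transition state of the substituted carbon at carbon path, 0.89, is larger than that at the transition state of the substituted carbon at nitrogen path, 0.70. As for the position along the path, the transition state is early in both paths.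

What about the two products? The reaction energy in electronic energy between the separate, relaxed molecules of the two sides at ωB97M-V/def2-TZVP//B3LYP-D3(BJ)/def2-SVP in the gas phase on the substituted carbon at nitrogen path, -63.3 kcal/mol, is lower than that on the substituted carbon at carbon path, -60.6 kcal/mol.

Last come the two barriers at the level of the geometries themselves. The barrier in electronic energy above the separated molecules at B3LYP-D3(BJ)/def2-SVP in the gas phase on the substituted carbon at carbon path, 2.6 kcal/mol, is higher than that on the substituted carbon at nitrogen path, -3.8 kcal/mol.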